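`C1CC([C:3]#[C:2][CH2:1][O:6][CH:9]=[CH2:5])C1`

Look for the bonds that have to be made and broken, C5-C3 and O6-C1, in the reaction as drawn: `C1CC([C:3]#[C:2][CH2:1][O:6][CH:9]=[CH2:5])C1>>C1CC([C:3]([CH2:5][CH:9]=[O:6])=[C:2]=[CH2:1])C1`. The step drawn here, read from left to right, is a propargyl Claisen-type [3,3]-sigmatropic rearrangement to an allene.

What do you have on the left? Start at the ring of four carbons. One ring carbon bears the alkyne carbon C3, and C3 is triple-bonded to C2. C2 is joined to the methylene carbon C1, and C1 to the ether oxygen O6. O6 has C9 as its second neighbour, and C9 is double-bonded to the methylene end C5. So you have a propargyl vinyl ether, with the ring on the alkyne end of the chain. Where do the reacting atoms lie? Count along the chain from C5 through C9, O6, C1 and C2 to C3: C5 and C3 stand at its two ends, with four atoms between them.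

How many bonds form and break? One of each: C5-C3 forms, and O6-C1 breaks. Four more bonds change their order. C9-O6 rises to a double bond, C5-C9 drops to a single bond, C1-C2 rises to a double bond, and C2-C3 drops to a double bond. At the saddle point, the six reacting atoms form a ring.

What is new on the right? C3 now bears a methylene group, C5, and C2 is the central carbon of an allene that ends in C1. C9 and O6 are the carbonyl group of an aldehyde. The ring of four carbons is drawn unchanged on C3.

On geometries from B3LYP-D3(BJ)/def2-SVP throughout: electronic energies in the gas phase, with barriers from the reactant at its lowest located minimum. This step's barrier is 27.9 kcal/mol at B3LYP-D3(BJ)/def2-SVP and 32.3 kcal/mol at ωB97M-V/def2-TZVP: it moves by +4.4 kcal/mol. That move has a median of +4.7 kcal/mol in its class (112 steps computed alike) and runs from +4.0 kcal/mol to +6.5 kcal/mol in eight of ten: this step lies inside that span. A next step of this class computed alike: its barrier at B3LYP-D3(BJ)/def2-SVP plus the class's median, give or take 1.8 kcal/mol, is what to expect at ωB97M-V/def2-TZVP: it held in eight of ten or more of these steps. Tried on this step: 32.6 kcal/mol expected, 32.3 kcal/mol found at ωB97M-V/def2-TZVP: off by 0.3 kcal/mol, inside the allowance.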